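The question is which bonds change in the step `[H]/N=[C:4](/C)[C:5](=C)/[C:3](N)=[N:1]/C>>[H]/N=[C:4](/C)[N:1](C)[C:3](N)=[C:5]=C` and how high its barrier is. As drawn, N1 bears a methyl group and C3 an amino group, and these two atoms share a double bond, the amidine unit of the reactant. C4 bears a methyl group and a double bond to an imine nitrogen that carries a hydrogen. C5, joined to C3 and to C4, bears a methylene end through a double bond and carries no hydrogen. Both molecules of this step are open chains with no formal charge. Steps of two public data sets, computed anew, with the same pattern of forming, breaking and order-changing bonds between the same elements make up its class. In the reactant C5 links C4 to C3, and N1 is joined to C5 through C3. The step carries C4, with its methyl group and its imine nitrogen, from C5 to N1. The bond C4-N1 forms and the bond C5-C4 breaks. C3-C5 rises to a double bond, and C3-N1 drops to a single bond. The methyl group on N1, the amino group on C3 and the methylene end on C5 stay on the atoms that carry them. At the saddle point the reacting atoms C3, C5, C4 and N1 form a ring of four atoms. New in the product `[H]/N=[C:4](/C)[N:1](C)[C:3](N)=[C:5]=C` is an allene running from C3 through C5 to the methylene carbon, with the amino group on C3. Also new is a nitrogen N1 that bears C3, C4 and its methyl group, and with C4 and the imine nitrogen it makes up a new amidine unit. The geometries come from B3LYP-D3(BJ)/def2-SVP; the barriers, electronic energies in the gas phase, count from the minimum at the reactant end of the path. The barrier of this step: 58.4 kcal/mol at M06-2X/def2-TZVP; 58.4 kcal/mol at ωB97M-V/def2-TZVP; the move, 0.0 kcal/mol. Among the 282 steps of its class computed alike the median move is -0.1 kcal/mol; between -0.8 kcal/mol and +1.0 kcal/mol lie eight of ten: this step lies inside that span. The class's median move, -0.1 kcal/mol, is small: what counts on a next step of this class computed alike is the allowance: the barrier at M06-2X/def2-TZVP with the median added came within 1.1 kcal/mol of the barrier at ωB97M-V/def2-TZVP in eight of ten or more of these steps. This step's own sum, 58.3 kcal/mol, misses its barrier at ωB97M-V/def2-TZVP by 0.1 kcal/mol: within the allowance; with nothing added the two barriers lie 0.0 kcal/mol apart; this step is one of the 282 steps counted.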